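You are looking at `N[C:3](N)=[NH:7].C[C:8](C)=[NH:6]>>C[C:8]1(C)[NH:7][C:3](N)(N)[NH:6]1`: which bonds have to be made in this step, and which have to give way? Two bonds form, C8-N7 and N6-C3, and C8-N6 drops to a single bond, and C3-N7 drops to a single bond. By its class are meant the steps of two public data sets, computed anew, that share its pattern of bonds formed, broken and changed in order between the same elements.

What are the two molecules? On one side stands guanidine, `[NH:7]=[C:3](N)N`. Its carbon, C3, carries three nitrogens: two amino groups and N7, which is joined to C3 by the double bond and bears one hydrogen. On the other side stands the imine of acetone, `C[C:8](C)=[NH:6]`. Its carbon, C8, carries two methyl groups, and its nitrogen, N6, is joined to C8 by the double bond and bears one hydrogen.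

What pairs with what? Each nitrogen of a double bond goes to the carbon of the other molecule: N7 to C8, and N6 to C3. Neither amino group on C3 takes part, and neither methyl group on C8 does. No hydrogen changes its place either: the hydrogen on N7 stays on N7, and the hydrogen on N6 stays on N6.

What do the reacting atoms form at the saddle point? A ring of four atoms: C8, N7, C3 and N6.

And the product? In `C[C:8]1(C)[NH:7][C:3](N)(N)[NH:6]1` the two new bonds close a four-membered ring of two carbons and two nitrogens. C3 now bears its two amino groups and the two ring nitrogens, C8 bears its two methyl groups and the same two ring nitrogens, and N6 and N7 bear one hydrogen each.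

Electronic energies in the gas phase, barriers from the separated molecules; both levels on geometries from B3LYP-D3(BJ)/def2-SVP. The barrier of this step: 44.8 kcal/mol at M06-2X/def2-TZVP; 43.2 kcal/mol at ωB97M-V/def2-TZVP; the move, -1.6 kcal/mol. The class's own record, 31 steps computed alike: a median move of -1.2 kcal/mol, eight of ten from -1.6 kcal/mol to -0.9 kcal/mol: this step lies at the lower edge of that span. The barrier at M06-2X/def2-TZVP with the class's median added came within 0.4 kcal/mol of the barrier at ωB97M-V/def2-TZVP in eight of ten or more of these steps: allow for as much on a next step of the class. For this step too the sum came within the allowance: 43.6 kcal/mol, 0.4 kcal/mol from its barrier at ωB97M-V/def2-TZVP; with nothing added the two barriers lie 1.6 kcal/mol apart; this step is one of the 31 steps counted.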